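Student: Which bonds have to be made in this step, which are lost, and what separates its two reaction energies?

Tutor: Start with the reaction as drawn, `[CH:9]#[N+:1][NH-:3].COC[CH:7]=[CH2:6]>>COC[C@H:7]1[CH:9]=[N:1][NH:3][CH2:6]1`: the bonds to make are C9-C7 and N3-C6. The step drawn here, read from left to right, is a 1,3-dipolar cycloaddition of a nitrile imine to an alkene. The left side holds two molecules. In the nitrile imine, C9 carries one hydrogen and a triple bond to N1; N1 bears the positive formal charge, and N3, which carries one hydrogen, bears the negative one. The partner has a C7-C6 double bond: C6 is a methylene end, and C7 carries a methoxymethyl group. The new C9-C7 bond links the carbon end of the nitrile imine to the substituted alkene carbon, and the new N3-C6 bond links its nitrogen end to the methylene end. No drawn bond breaks outright: C9-N1 drops to a double bond, and C7-C6 drops to a single bond. The right side is one neutral molecule, a five-membered ring of C7, C9, N1, N3 and C6, with both formal charges gone and C7 drawn as a stereocentre.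

In this class two molecules become one; each reaction energy is the difference between the separate, relaxed molecules of the two sides: what the product side has, less what the reactant side has; the level is B3LYP-D3(BJ)/def2-SVP in the gas phase, for geometries and harmonic frequencies too. In electronic energy the reaction energy is -63.5 kcal/mol, with zero-point energy -57.0 kcal/mol: this step's correction comes to +6.5 kcal/mol. Zero-point energy is what vibrations hold even at absolute zero; two molecules end as one, so free motion has turned into further vibrations, and the product side holds more zero-point energy. Over all 22,029 computed steps in which two molecules become one, whatever their class, none larger than 28 non-hydrogen atoms, the correction has a median of +4.5 kcal/mol, and four in five lie between +3.4 kcal/mol and +5.6 kcal/mol; a step of an unknown class can go by this: add 4.5 kcal/mol to its electronic reaction energy, give or take 1.1 kcal/mol. That count is mostly of cycloadditions, though, and a whole class of any kind can lie outside its margin. Set apart as this class, 324 counted steps show a median correction of +5.7 kcal/mol, with +4.5 kcal/mol to +6.3 kcal/mol for four in five; the step told here stands over that range. The class's rule gives a further step's reaction energy with zero-point energy as its electronic reaction energy plus 5.7 kcal/mol, give or take 1.2 kcal/mol, as far as that range reaches from the median; neither margin says how accurate a reaction energy is at this level: each measures the spread of the correction. Here the rule by the count of molecules yields -59.0 kcal/mol and the calculation -57.0 kcal/mol: a gap of 2.0 kcal/mol, outside that rule's margin of 1.1 kcal/mol. The class's rule yields -63.5 kcal/mol plus 5.7 kcal/mol, that is -57.8 kcal/mol, and leaves 0.8 kcal/mol to the computed -57.0 kcal/mol: inside the class's margin of 1.2 kcal/mol; the nearer estimate is the class's; since the class's margin is the longer side of the class's range, a step beyond the end nearer the median can still lie inside that margin.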